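`O=[C:1]=[CH:9]F.CC(C)[CH:8]=[O:6]`

We have two bonds to make, C9-C8 and C1-O6. Two further bonds stay in place and change their order: C9-C1 drops to a single bond, and C8-O6 drops to a single bond. On the board stand the ketene `O=[C:1]=[CH:9]F` and the aldehyde `CC(C)[CH:8]=[O:6]`. In the ketene, C1 carries double bonds to its oxygen and to C9, and C9 carries the fluorine. In the aldehyde, C8 carries the isopropyl group and a double bond to O6. Joining C9 to C8 and C1 to O6 gives `CC(C)[C@H:8]1[C@H:9](F)[C:1](=O)[O:6]1`. Read as drawn, the product holds a four-membered ring with a carbonyl group in it, and the fluorine and the isopropyl group stand on neighbouring ring carbons.

Two things are open for us. How high is the saddle point between the two molecules and the product? And how far does that number differ from one level to the next?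

We locate the saddle point and the minima on both sides by optimising at B3LYP-D3(BJ)/def2-SVP, and every other level on our board is a single point on those geometries. Unless something else is named, an energy here is an electronic energy at B3LYP-D3(BJ)/def2-SVP in the gas phase, and a barrier is counted from the separated molecules. The climb to the saddle point comes out as a barrier of 8.0 kcal/mol in electronic energy above the separated molecules at B3LYP-D3(BJ)/def2-SVP in the gas phase. The whole step, from the two molecules to the product, carries a reaction energy of -44.5 kcal/mol in electronic energy between the separate, relaxed molecules of the two sides at B3LYP-D3(BJ)/def2-SVP in the gas phase.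

Now we keep every structure as it stands and open a new column on the board. How high is the saddle point in this new column? On those same geometries we write down a barrier of 11.6 kcal/mol in electronic energy above the separated molecules at ωB97X-D/def2-SVP//B3LYP-D3(BJ)/def2-SVP in the gas phase. The same column holds a reaction energy of -50.0 kcal/mol in electronic energy between the separate, relaxed molecules of the two sides at ωB97X-D/def2-SVP//B3LYP-D3(BJ)/def2-SVP in the gas phase. Set against B3LYP-D3(BJ)/def2-SVP, ωB97X-D/def2-SVP//B3LYP-D3(BJ)/def2-SVP raises the barrier, counted from the separated molecules, by 3.6 kcal/mol, both in electronic energy in the gas phase.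

One column remains, with the basis set changed. What does the saddle point come to there? On the same geometries the calculation arrives at a barrier of 12.5 kcal/mol in electronic energy above the separated molecules at ωB97X-D/6-311+G(d,p)//B3LYP-D3(BJ)/def2-SVP in the gas phase. For the step as a whole we write down a reaction energy of -45.3 kcal/mol in electronic energy between the separate, relaxed molecules of the two sides at ωB97X-D/6-311+G(d,p)//B3LYP-D3(BJ)/def2-SVP in the gas phase. Set against B3LYP-D3(BJ)/def2-SVP, ωB97X-D/6-311+G(d,p)//B3LYP-D3(BJ)/def2-SVP raises the barrier, counted from the separated molecules, by 4.6 kcal/mol, both in electronic energy in the gas phase.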